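Let us start at the reactant end, with every bond still as drawn. On the board we have `CC1(O)N[C:9](C)(C)[CH:5]1[OH:3]`, a four-membered ring made of one nitrogen and three carbons. C9 is the ring carbon that carries two methyl groups, and it is bonded to the nitrogen on one side and to C5 on the other. C5 carries the hydroxyl group, O3 with H3 on it. The remaining ring carbon holds a methyl group and a second hydroxyl group, and neither of these takes part.

Now we write the product beside it, `CC(O)(N[CH:9](C)C)[CH:5]=[O:3]`. The ring is open. C9 has become the central carbon of an isopropyl group on nitrogen, and C5 is an aldehyde carbon. Reading across, we collect what has to happen. O3-H3 breaks. C9-C5 breaks, and that opens the ring. C9-H3 forms, so the hydroxyl hydrogen ends on carbon. C5-O3 rises to a double bond. The four reacting atoms, C9, C5, O3 and H3, close a ring of four atoms at the transition state.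

That leaves us with questions. Does all of this happen in one go, or are there separate episodes? Where on the way does the transition state lie? Which of the changing bonds have come further there? And how high is the top?

Two conventions go on the board. For everything we say about bonds, the bond orders are of Wiberg's kind, in the IAO basis and the charges are IAO charges. For the heights, energies are given in electronic energy at B3LYP-D3(BJ)/def2-SVP in the gas phase, unless something else is named, and a barrier is counted from the minimum at the reactant end of the path.

On the matter of episodes, the path has a single stage. We can then walk along it and stop at the summit. As to its place, the transition state lies at 27% of the stretch of the path in which the bonds change. What we want to see there is where H3 stands between O3 and C9, and what is left of the ring bond: 27% into the stretch of the path in which the bonds change, the electronic energy at B3LYP-D3(BJ)/def2-SVP in the gas phase stands at 77.5 kcal/mol above the minimum at the reactant end of the path; C9-H3 is 1.51 Å long (bond order 0.18), O3-H3 is 1.32 Å long (0.25), C9-C5 is 1.94 Å long (0.46).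

With those values in front of us we can ask about the hydrogen's new bond against its old one, and at the transition state, O3-H3 is further along than C9-H3. The same question for the ring bond against the new bond to hydrogen: C9-C5 is further along than C9-H3 at the transition state. For the overall character of the summit, judged by how far the bond changes have come, the transition state is central.

How high is it, then? The path's own top corresponds to a barrier in electronic energy above the minimum at the reactant end of the path at B3LYP-D3(BJ)/def2-SVP in the gas phase that comes to 77.5 kcal/mol. On the same geometries, the second treatment yields a barrier in electronic energy above the minimum at the reactant end of the path at ωB97M-V/def2-TZVP//B3LYP-D3(BJ)/def2-SVP in the gas phase that comes to 79.6 kcal/mol.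

What remains is the far end of the stretch. There we look at whether H3 has settled on C9, how distant O3 is from it, and how wide the gap between C9 and C5 has become in the opened chain. The calculation finds that 100% into the stretch of the path in which the bonds change, the electronic energy at B3LYP-D3(BJ)/def2-SVP in the gas phase stands at 20.1 kcal/mol above the minimum at the reactant end of the path; C9-H3 is 1.09 Å long (bond order 0.82), O3-H3 is 2.02 Å long (0.00), C9-C5 is 2.36 Å long (0.04).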